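`C/[C:9](=[CH:6]/[CH:4]=[N:2]/C1CC1)[O:8][SiH:7](C)C`

A: Si7 carries one hydrogen and two methyl groups and sits on O8. O8 sits on C9, which also bears a methyl group, and N2 at the far end of the chain bears a cyclopropyl ring. The step as drawn: `C/[C:9](=[CH:6]/[CH:4]=[N:2]/C1CC1)[O:8][SiH:7](C)C>>C[C:9](/[CH:6]=[CH:4]\[N:2](C1CC1)[SiH:7](C)C)=[O:8]`

B: Which bonds change?

A: N2-Si7 forms and O8-Si7 breaks. C4-C6 and C9-O8 each rise to a double bond, while N2-C4 and C6-C9 each drop to a single bond.

A: The step drawn here, read from left to right, is a 1,5-shift of a silyl group from oxygen to nitrogen.

B: What would one expect from the structures alone?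

A: The forecaster pictured silicon briefly bound to both oxygen and nitrogen. The forecaster reasoned that the nitrogen lone pair would attack silicon before the oxygen-silicon bond was gone. It thought the two methyl groups and the hydrogen would leave silicon open. The forecaster judged that bending the chain to bring O8 and N2 within reach of silicon would be the cost of the climb.

B: And the balance of the step?

A: The forecaster argued that the carbonyl at C9 and the nitrogen-silicon bond would balance the lost oxygen-silicon bond. It reasoned that oxygen would hold silicon more tightly than nitrogen. It expected the product to lie above the reactant.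

B: How high is the saddle point?

A: What follows is electronic energy at ωB97M-V/def2-TZVP on geometries from B3LYP-D3(BJ)/def2-SVP in the gas phase wherever nothing else is named, with each barrier counted from the reactant at its lowest located minimum. The calculation arrives at a 4.9 kcal/mol barrier in electronic energy above the reactant at its lowest located minimum at ωB97M-V/def2-TZVP//B3LYP-D3(BJ)/def2-SVP in the gas phase. The blind forecast of 26.0 kcal/mol for the barrier in electronic energy above the reactant at its lowest located minimum at ωB97M-V/def2-TZVP//B3LYP-D3(BJ)/def2-SVP in the gas phase lies 21.1 kcal/mol over the calculated value.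

B: What does zero-point energy do to that number?

A: With it the step has a 5.3 kcal/mol barrier in electronic energy with zero-point energy above the reactant at its lowest located minimum at ωB97M-V/def2-TZVP//B3LYP-D3(BJ)/def2-SVP in the gas phase. Enthalpy brings a 4.6 kcal/mol barrier in enthalpy above the reactant at its lowest located minimum at ωB97M-V/def2-TZVP//B3LYP-D3(BJ)/def2-SVP in the gas phase.

B: And free energy?

A: The harmonic treatment brings a 6.5 kcal/mol barrier in free energy (harmonic, 1 atm) above the reactant at its lowest located minimum at ωB97M-V/def2-TZVP//B3LYP-D3(BJ)/def2-SVP in the gas phase. At the other standard state the same treatment has a 6.5 kcal/mol barrier in free energy (harmonic, 1 M) above the reactant at its lowest located minimum at ωB97M-V/def2-TZVP//B3LYP-D3(BJ)/def2-SVP in the gas phase.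

B: What is the treatment of low modes after Grimme?

A: Each vibration's entropy lies between that of a harmonic oscillator and that of a free rotor, the softer the vibration the closer to the rotor, while zero-point energy and enthalpy stay harmonic. That treatment yields a 6.3 kcal/mol barrier in free energy (low modes after Grimme, 1 atm) above the reactant at its lowest located minimum at ωB97M-V/def2-TZVP//B3LYP-D3(BJ)/def2-SVP in the gas phase. At the other standard state it yields a 6.3 kcal/mol barrier in free energy (low modes after Grimme, 1 M) above the reactant at its lowest located minimum at ωB97M-V/def2-TZVP//B3LYP-D3(BJ)/def2-SVP in the gas phase.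

B: Is there another place to start the count?

A: The minimum at the reactant end of the path is a starting point of its own. Counted from there, the step has a 1.9 kcal/mol barrier in electronic energy above the minimum at the reactant end of the path at ωB97M-V/def2-TZVP//B3LYP-D3(BJ)/def2-SVP in the gas phase.

B: Where does the step lead?

A: The path has a reaction energy of -2.9 kcal/mol in electronic energy between the minima at the two ends of the path at ωB97M-V/def2-TZVP//B3LYP-D3(BJ)/def2-SVP in the gas phase. The same path also has a reaction energy of -3.2 kcal/mol in electronic energy between the minima at the two ends of the path at B3LYP-D3(BJ)/def2-SVP in the gas phase. The two sides have a reaction energy of 0.1 kcal/mol in electronic energy between the separate, relaxed molecules of the two sides at ωB97M-V/def2-TZVP//B3LYP-D3(BJ)/def2-SVP in the gas phase. The blind forecast of 3.0 kcal/mol for the reaction energy in electronic energy between the separate, relaxed molecules of the two sides at ωB97M-V/def2-TZVP//B3LYP-D3(BJ)/def2-SVP in the gas phase lies 2.9 kcal/mol over the calculated value.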